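`F/[CH:8]=[CH:7]/[CH:6]=[CH2:1].O=C1C=C(Cl)C(=O)[CH:5]=[CH:4]1`

At the saddle point the reacting atoms C1, C6, C7, C8, C4 and C5 form a ring of six atoms, and the arrangement is endo. The diene `F/[CH:8]=[CH:7]/[CH:6]=[CH2:1]` supplies four of these atoms: C1 is its methylene end, C8 is the end that bears fluorine, and C6 and C7 lie between them. The partner `O=C1C=C(Cl)C(=O)[CH:5]=[CH:4]1` supplies C4 and C5, the two carbon atoms of the ring double bond that carries no chlorine; each of them stands next to a carbonyl group.

The drawn structures fix what must happen on the way to `O=C1C=C(Cl)C(=O)[C@@H:5]2[CH2:1][CH:6]=[CH:7][C@H:8](F)[C@H:4]12`. C1-C5 forms and C8-C4 forms. C1-C6 drops to a single bond, C7-C8 drops to a single bond and C5-C4 drops to a single bond. C6-C7 rises to a double bond. In the product C4, C5 and C8 are stereocentres, and fluorine stays on C8.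

The saddle point and the minima on both sides were optimised at B3LYP-D3(BJ)/def2-SVP; at each of the two other levels the energies are single points on those structures. Two things are open. By how much does the barrier of this step differ when the energy is taken at another level? And how high is it at each of the three?

An energy needs its convention: the level is B3LYP-D3(BJ)/def2-SVP in the gas phase and the energies are given in electronic energy, unless something else is named; a barrier is counted from the separated molecules.

The shifts come before the barriers themselves. For the single points of one level, set against B3LYP-D3(BJ)/def2-SVP, M06-2X/6-311+G(d,p)//B3LYP-D3(BJ)/def2-SVP raises the barrier, counted from the separated molecules, by 3.8 kcal/mol, both in electronic energy in the gas phase. For those of the other, set against B3LYP-D3(BJ)/def2-SVP, ωB97X-D/6-311+G(d,p)//B3LYP-D3(BJ)/def2-SVP raises the barrier, counted from the separated molecules, by 6.7 kcal/mol, both in electronic energy in the gas phase.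

Now the barriers, in the same order of levels. At the geometry's own level the calculation finds a barrier of 6.6 kcal/mol in electronic energy above the separated molecules at B3LYP-D3(BJ)/def2-SVP in the gas phase. Next comes a barrier of 10.4 kcal/mol in electronic energy above the separated molecules at M06-2X/6-311+G(d,p)//B3LYP-D3(BJ)/def2-SVP in the gas phase. The third value is a barrier of 13.3 kcal/mol in electronic energy above the separated molecules at ωB97X-D/6-311+G(d,p)//B3LYP-D3(BJ)/def2-SVP in the gas phase.

The reaction energies are taken in the same order. The addition has a -44.0 kcal/mol reaction energy in electronic energy between the separate, relaxed molecules of the two sides at B3LYP-D3(BJ)/def2-SVP in the gas phase. The single points then yield a -46.1 kcal/mol reaction energy in electronic energy between the separate, relaxed molecules of the two sides at M06-2X/6-311+G(d,p)//B3LYP-D3(BJ)/def2-SVP in the gas phase. The remaining entry is a -46.5 kcal/mol reaction energy in electronic energy between the separate, relaxed molecules of the two sides at ωB97X-D/6-311+G(d,p)//B3LYP-D3(BJ)/def2-SVP in the gas phase.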